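`C[C:9](=[CH2:7])[CH-:2][N+:4](C)=[CH2:6]`

The bonds to be made and broken among C2, N4, C6, C7 and C9 can be read from the drawing: `C[C:9](=[CH2:7])[CH-:2][N+:4](C)=[CH2:6]>>C[C:9]1=[CH:2][N:4](C)[CH2:6][CH2:7]1`.

The step drawn here, read from left to right, is a 1,5-electrocyclisation of a C-vinyl azomethine ylide.

C6-C7 has to be made, and no bond has to break outright. The reactant is an open chain, neutral overall, with a plus charge on N4 and a minus charge on C2, which carries one hydrogen and stands between N4 and C9. N4 bears a methyl group and is double-bonded to C6, a methylene end. C9 bears the other methyl group and is double-bonded to C7, the second methylene end. C6-C7 forms between those two ends and closes a five-membered ring of C9, C2, N4, C6 and C7. N4-C6 drops to a single bond, C9-C7 drops to a single bond, and C2-C9 rises to a double bond. The product carries no formal charge.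

Barriers are heights above the reactant at its lowest located minimum; the geometries are those optimised in the gas phase, and a solvent model enters by single-point energies on them; the level is B3LYP-D3(BJ)/def2-SVP throughout, and the kind of energy is electronic.

This step has a barrier of 11.4 kcal/mol in a conductor-like polarizable continuum model of acetonitrile and one of 10.8 kcal/mol in the SMD (solvation model based on density) continuum model of acetonitrile: the change of model shifts the barrier by -0.6 kcal/mol.

Looking at all 169 counted steps of this class, the same change of model shifts the barrier by -0.5 kcal/mol in the median, and by -0.6 kcal/mol to -0.3 kcal/mol in eight of ten; this step, itself counted, lies at the lower edge of that span.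

Should a further step of the class come up, the barrier in the conductor-like model of acetonitrile less 0.5 kcal/mol serves as the estimate of the one in the SMD model of acetonitrile, in most cases within 0.2 kcal/mol (so far does the span reach from its median); the margin speaks of the shift alone and leaves open whether either model is right.

On the present step 11.4 kcal/mol less 0.5 kcal/mol comes out at 10.9 kcal/mol; in the SMD model of acetonitrile the calculation finds 10.8 kcal/mol; the two lie 0.1 kcal/mol apart, inside the margin; had nothing been taken off, 0.6 kcal/mol would lie between the two.

How often such an estimate holds was counted on some computed cases of the class; for further cases it may hold less often.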